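`C[C:9](=O)[O:2][N-:1][C:5](=[O:7])[c:8]1cccnc1`

Nothing here is taken on trust, so start with the atoms themselves. The anion carries its formal negative charge on N1, and N1 has exactly two neighbours. On one side sits O2, which is bonded to C9, the carbonyl carbon of an acetyl group. On the other side sits C5, a carbonyl carbon that holds O7 as its double-bonded oxygen. C5 in turn is joined to C8, a carbon of the pyridine ring, a six-membered ring with one ring nitrogen. That ring nitrogen carries no label and keeps its bonds on both sides of the drawing.

Drawn in full, with labels on the reacting atoms, the step is `C[C:9](=O)[O:2][N-:1][C:5](=[O:7])[c:8]1cccnc1>>C[C:9](=O)[O-:2].c1cnc[c:8]([N:1]=[C:5]=[O:7])c1`.

The step drawn here, read from left to right, is a Lossen rearrangement of an O-acyl hydroxamate anion to an isocyanate and a carboxylate ion.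

Compare the two sides atom by atom. C8-N1 forms. C8-C5 breaks. N1-O2 breaks. C5-N1 rises to a double bond on the right-hand side, where C5 stands between N1 and O7. O2 leaves with C9 as the carboxylate ion, and the formal negative charge now stands on O2. What the drawing leaves open is the height of the climb and the sequence of these bonds.

Barriers are counted from the minimum at the reactant end of the path; unless something else is named they are given in electronic energy, in a conductor-like polarizable continuum model of water, at B3LYP-D3(BJ)/ma-def2-SVP (with p functions on hydrogen); the geometries were optimised in that medium too. Bond orders are Wiberg bond orders in the IAO basis and charges are IAO charges.

How far apart are C8 and N1 where the stretch of bond change opens? 1% into the stretch of the path in which the bonds change, the electronic energy at B3LYP-D3(BJ)/ma-def2-SVP (with p functions on hydrogen) in a conductor-like polarizable continuum model of water stands at 8.2 kcal/mol above the minimum at the reactant end of the path; C8-N1 is 2.32 Å long (bond order 0.03), C8-C5 is 1.54 Å long (0.91), N1-O2 is 1.56 Å long (0.84).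

The bond to keep an eye on now is N1-O2. Where on the path does the transition state lie? The transition state lies at 42% of the stretch of the path in which the bonds change. At that place, what has become of C8-N1, C8-C5 and N1-O2? 42% into the stretch of the path in which the bonds change, the electronic energy at B3LYP-D3(BJ)/ma-def2-SVP (with p functions on hydrogen) in a conductor-like polarizable continuum model of water stands at 28.4 kcal/mol above the minimum at the reactant end of the path; C8-N1 is 1.90 Å long (bond order 0.37), C8-C5 is 1.63 Å long (0.64), N1-O2 is 2.15 Å long (0.25).

The point at 42% of that stretch is not the path's end: its energy stands 61.5 kcal/mol above the minimum at the product end of the path. The step has a -33.1 kcal/mol reaction energy in electronic energy between the minima at the two ends of the path at B3LYP-D3(BJ)/ma-def2-SVP (with p functions on hydrogen) in a conductor-like polarizable continuum model of water.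

How high is the climb from the reactant end? The calculation gives a 28.4 kcal/mol barrier in electronic energy above the minimum at the reactant end of the path at B3LYP-D3(BJ)/ma-def2-SVP (with p functions on hydrogen) in a conductor-like polarizable continuum model of water. Beside it stands a 31.9 kcal/mol barrier in electronic energy above the minimum at the reactant end of the path at ωB97M-V/def2-TZVP//B3LYP-D3(BJ)/ma-def2-SVP (with p functions on hydrogen) in a conductor-like polarizable continuum model of water.

The path runs in one stage.

Do the bonds change together, or one after the other? Along the path N1-O2 changes before C8-N1, and along the path N1-O2 changes before C8-C5.

Where along the stretch does each of the three bonds stand at the midpoint of its change? N1-O2 is half changed at 31% of the stretch of the path in which the bonds change; C8-N1 is half changed at 51% of that stretch; C8-C5 is half changed at 51% of that stretch.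

And judged by the bonds as a whole, what sort of transition state is this? Judged by how far the bond changes have come at the transition state, 47% on average (under 40% early, over 60% late), the transition state is central; the per cent of the stretch says where it lies on the way, which is another measure.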